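Take this step, class, and read it from the structures: `[CH2:9](CCC[N:1]1[C@@]2([C@@H](C(=O)c3ccc(F)cc3)[C@H](C1)c1ccc(cc1)Cl)C(=O)Nc1ccccc12)[Br:8]>>c1cc(ccc1Cl)[C@@H]1[C@@H]([C@]2([N+:1]3([CH2:9]CCC3)C1)C(=O)Nc1c2cccc1)C(c1ccc(cc1)F)=O.[Br-:8]`. What happens here is a ring closure in which an amine displaces bromide from its own chain. The forecaster's first thought was that a neutral molecule would here become a cation and an anion.

What would that mean in the gas phase? The forecaster reasoned that nothing there would shelter the developing ions. Only the attraction within the incipient ion pair should help, along with weak contacts between the departing bromide and nearby carbon-hydrogen bonds.

What else would you weigh? Bromide should be a good leaving group, and the forecaster judged that the tether would help considerably. A five-membered ring was thought to close at low cost. Against that, the forecaster argued that N1 would be a hindered nucleophile beside the fully substituted spiro carbon. The forecaster reasoned that the carbonyl and aryl groups nearby would reduce its donor power slightly. Forming a quaternary centre there should add a cost of its own. The forecaster judged that the primary carbon C9 would pose no such trouble. The forecaster judged the balance of these effects and fixed on a figure for the barrier.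

And the geometry? The forecaster expected a late transition state with much of the charge separated. C9-Br8 should be strongly stretched from its normal value. N1-C9 should be fairly advanced and should stay clearly longer than a final ammonium bond. The forecaster reasoned that the ring constraint and the surroundings of the nitrogen would hold it there.

Now you can open the calculation. A neural network potential named OrbMol v2 yielded the energies and structures. For all that comes next, the zero is the path's first minimum, with gas-phase electronic energy.

How high is the climb? The computed step has a 26.2 kcal/mol barrier. The blind forecast of 26.0 kcal/mol for the barrier turned out 0.2 kcal/mol too low. The step also carries a 2.5 kcal/mol reaction energy, between the minima at either end, where the products lie together as an ion pair. The path began from one initial conformer.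

Turn now to the transition state. Bond orders are Wiberg values, taken from GFN2-xTB. The saddle point carries a bond order of 0.37 for N1-C9 in the transition structure and a bond order of 0.51 for C9-Br8.

What about the lengths? Take the bond to bromine: the reactant has a C9-Br8 separation of 1.96 Å in the path's first minimum, and the optimised saddle point has C9-Br8 of length 2.54 Å at the transition state. The guess of 2.57 Å for C9-Br8 turned out 0.03 Å too long. Now the bond to nitrogen: the product has N1-C9 of length 1.51 Å at the end of the path, and the saddle point shows N1-C9 at 1.97 Å at the transition state. The forecast of 2.02 Å for N1-C9 proved 0.05 Å too long. The potential was built to copy ωB97M-V with def2-TZVPD. The uphill reaction energy belongs to the gas phase. A polar solvent stabilises the ammonium and bromide ions, and there such a ring closure runs downhill.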